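Two new bonds have to be made in `Clc1cccc([N:3]=[N+:7]=[N-:9])c1.FC(F)(F)[C:4]#[C:8]C(F)(F)F>>FC(F)(F)[c:4]1[n:3](-c2cccc(Cl)c2)[n:7][n:9][c:8]1C(F)(F)F`: N3-C4 and N9-C8. Nothing is drawn as breaking: C4 stays bonded to C8, and N7 stays bonded to N9. N3 carries the chlorophenyl ring from the start, and C4 and C8 each carry a trifluoromethyl group. The product is a five-membered ring with three nitrogens in a row. The step drawn here, read from left to right, is a 1,3-dipolar cycloaddition of an azide to an alkyne.

What does the barrier of this one saddle point come to? How far does that number depend on the kind of energy, the level of theory and the medium in which it is quoted? The level is ωB97M-V/def2-TZVP//B3LYP-D3(BJ)/def2-SVP in the gas phase, the energies are given in electronic energy and a barrier is counted from the separated molecules, unless something else is named. On this footing the calculation gives a 14.3 kcal/mol barrier at ωB97M-V/def2-TZVP//B3LYP-D3(BJ)/def2-SVP in the gas phase, in electronic energy, above the separated molecules.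

The kind of energy is the first thing to vary. Counting zero-point energy gives a 14.8 kcal/mol barrier at ωB97M-V/def2-TZVP//B3LYP-D3(BJ)/def2-SVP in the gas phase, in electronic energy with zero-point energy, above the separated molecules. Enthalpy comes to a 14.6 kcal/mol barrier at ωB97M-V/def2-TZVP//B3LYP-D3(BJ)/def2-SVP in the gas phase, in enthalpy, above the separated molecules. The free energy stands at a 27.9 kcal/mol barrier at ωB97M-V/def2-TZVP//B3LYP-D3(BJ)/def2-SVP in the gas phase, in free energy (harmonic, 1 atm), above the separated molecules.

The soft vibrations can be handled in another way. The treatment of low modes after Grimme gives each vibration an entropy between that of a harmonic oscillator and that of a free rotor, closer to the rotor the softer the vibration, while zero-point energy and enthalpy stay harmonic. With this treatment the step has a 28.8 kcal/mol barrier at ωB97M-V/def2-TZVP//B3LYP-D3(BJ)/def2-SVP in the gas phase, in free energy (low modes after Grimme, 1 atm), above the separated molecules.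

The standard state is the remaining choice of this kind. The harmonic treatment then gives a 26.0 kcal/mol barrier at ωB97M-V/def2-TZVP//B3LYP-D3(BJ)/def2-SVP in the gas phase, in free energy (harmonic, 1 M), above the separated molecules. Low modes after Grimme at that same standard state give a 26.9 kcal/mol barrier at ωB97M-V/def2-TZVP//B3LYP-D3(BJ)/def2-SVP in the gas phase, in free energy (low modes after Grimme, 1 M), above the separated molecules.

The geometries can stay as they are while the energy is evaluated anew on them. The barrier in electronic energy above the separated molecules in the gas phase, always with the saddle point and the minima on both sides as optimised at B3LYP-D3(BJ)/def2-SVP, comes to 8.6 kcal/mol at B3LYP-D3(BJ)/def2-SVP, 14.6 kcal/mol at B3LYP/6-31G(d), 16.9 kcal/mol at M06-2X/def2-TZVP, 17.6 kcal/mol at ωB97X-D/def2-TZVP and 14.3 kcal/mol at ωB97M-V/def2-TZVP. Each of these can be set against the level of the geometry itself. Going from B3LYP-D3(BJ)/def2-SVP to B3LYP/6-31G(d)//B3LYP-D3(BJ)/def2-SVP, in electronic energy in the gas phase, raises the barrier, counted from the separated molecules, by 6.0 kcal/mol. Likewise, going from B3LYP-D3(BJ)/def2-SVP to M06-2X/def2-TZVP//B3LYP-D3(BJ)/def2-SVP, in electronic energy in the gas phase, raises the barrier, counted from the separated molecules, by 8.3 kcal/mol. In the same way, going from B3LYP-D3(BJ)/def2-SVP to ωB97X-D/def2-TZVP//B3LYP-D3(BJ)/def2-SVP, in electronic energy in the gas phase, raises the barrier, counted from the separated molecules, by 9.0 kcal/mol.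

The medium comes next, with two solvents, each in two continuum models. At B3LYP-D3(BJ)/def2-SVP, in electronic energy, a conductor-like polarizable continuum model of acetonitrile in place of the gas phase moves the barrier, counted from the separated molecules, by 0.7 kcal/mol: the two values count as about the same. Likewise, at B3LYP-D3(BJ)/def2-SVP, in electronic energy, the SMD (solvation model based on density) continuum model of acetonitrile in place of the gas phase moves the barrier, counted from the separated molecules, by 0.2 kcal/mol: the two values count as about the same. For the other solvent, at B3LYP-D3(BJ)/def2-SVP, in electronic energy, a conductor-like polarizable continuum model of toluene in place of the gas phase moves the barrier, counted from the separated molecules, by 0.5 kcal/mol: the two values count as about the same. In the same way, at B3LYP-D3(BJ)/def2-SVP, in electronic energy, the SMD (solvation model based on density) continuum model of toluene in place of the gas phase moves the barrier, counted from the separated molecules, by 0.4 kcal/mol: the two values count as about the same.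

What remains is where the step leads. The step has a -72.0 kcal/mol reaction energy at ωB97M-V/def2-TZVP//B3LYP-D3(BJ)/def2-SVP in the gas phase, in electronic energy, between the minima at the two ends of the path. The same path has a -69.2 kcal/mol reaction energy at B3LYP-D3(BJ)/def2-SVP in the gas phase, in electronic energy, between the minima at the two ends of the path.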